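How high is the barrier for this step? Turn to the drawing and you can begin to judge.

`[Pd+:5]<-1<-2([c:2]3cc(c(OCCCN4C(c5ccccc5C4=O)=O)c(c3)C)C)(<-[CH2:1]=[CH:4]2C#N)<-[P:6](CC[P:3]1(C(C)C)C(C)C)(C(C)C)C(C)C>>[Pd+:5]1<-2(<-[c:2]3([CH2:1][C@H:4]1C#N)cc(c(c(C)c3)OCCCN1C(c3ccccc3C1=O)=O)C)<-[P:6](C(C)C)(CC[P:3]2(C(C)C)C(C)C)C(C)C`

The step is an insertion of an alkene into a bond between cationic palladium and an aryl carbon. In the drawing C2-C1 forms while Pd5-C1 breaks and Pd5-C2 loosens. The structures and energies were produced by OrbMol v2 (a neural network potential). Arrows in the drawing mark atoms through which ligands lend electrons to the metal, and arrows from neighbouring carbons stand for one side-on hold. What sits on the metal? The ligands on Pd5 at the start include bis(diisopropylphosphino)ethane. You also find a benzene ring on Pd5 through C2, with an ether oxygen across the ring and a methyl group on either side of that oxygen. The ether chain ends in a phthalimide group, and the alkene C1-C4 carries a nitrile on C4. The complex bears a single positive charge in all, and the counterion was left out. At the start C2 stands across Pd5 from P6, at the end C4 from P3; forms with the ligands rearranged were not examined. At the start the alkene already lies in the plane of the other ligands, and the cost of turning it from an upright form is not counted. C2 stays on Pd5 at the end in a looser hold, drawn as an arrow.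

The forecaster was given the drawing, the kind of step, the method and a note on the starting form, and no number. The forecaster reasoned that the alkene was already aligned for migration and that the strongly donating P3 weakened its hold on the metal. It judged that the cationic metal and the electron-rich aryl ring favoured migration, while the distant phthalimide chain did little. The nitrile, it thought, made the alkene a poorer donor but a better acceptor, and the aryl group attacked the unsubstituted terminus C1, leaving the metal on C4 in a strong, polar bond alpha to the nitrile. It took the crowding by the isopropyl groups to ease migration a little, and it settled on a moderate barrier, as for other cationic insertions with a chelating diphosphine. It reasoned that trading a pi bond and a metal-aryl bond for a carbon-carbon sigma bond and a metal-alkyl bond made the step clearly exothermic, though the strained contact of C2 with the vacant site held back part of the gain. At the saddle it pictured Pd5, C2, C1 and C4 together in one compact arrangement, with Pd5-C2 stretching only a little as the ring kept bonding during its migration.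

What did the calculation find? Begin with the geometry. At the top of the barrier C2-C1 reads 2.09 Å; it is 2.60 Å in the starting form and 1.52 Å in the final form. In the starting form Pd5-C2 is 2.07 Å, at the top of the barrier 2.14 Å. Pd5-C1 moves from 2.33 Å through 2.29 Å at the top of the barrier to 2.70 Å. C4-C1 is 1.36 Å in the starting form, 1.42 Å at the top of the barrier and 1.53 Å in the final form. Pd5-C4 moves from 2.15 Å at the top of the barrier to 2.09 Å in the final form. In the starting form Pd5-P6 is 2.39 Å, at the top of the barrier 2.32 Å, in the final form 2.25 Å. Pd5-P3 runs from 2.28 Å through 2.31 Å at the top of the barrier to 2.37 Å. The angle P6-Pd5-P3 passes from 86° through 85° at the top of the barrier to 86°.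

Now you can turn to the energies. OrbMol v2 approximates ωB97M-V/def2-TZVPD; a small network trained at this level on similar steps corrected its electronic energies. Keep one convention in mind as you read them. Gas-phase electronic energy is meant, counted from the starting form, except where stated. The step takes a climb of 3.7 kcal/mol in electronic energy to the saddle point. The barrier rests on one starting conformer. Counted from the start, the final form is 29.5 kcal/mol lower in electronic energy. The final form faces a barrier that comes to 33.2 kcal/mol in electronic energy for the way back. The free energy of the step at 298 K comes to -27.8 kcal/mol. Thermal terms were taken from the uncorrected potential. You also get a free energy barrier of 3.9 kcal/mol at 298 K and one atmosphere (low modes treated after Grimme).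

How did the forecast fare? The forecast of 15.0 kcal/mol for the barrier in electronic energy came out 11.3 kcal/mol too high. The forecast of -14.0 kcal/mol for the end minus the start in electronic energy proved 15.5 kcal/mol too high. On C2-C1 at the saddle point the forecaster said 2.00 Å, which is 0.09 Å too short. For Pd5-C2 in the transition state the guess, 2.14 Å, equals what was computed.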